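`C[C:6](C)=[N+:1]=[N-:3].CS(=O)(=O)[C:4](C)=[CH2:8]`

Two methyl groups sit on C6 of `C[C:6](C)=[N+:1]=[N-:3]`, and a methyl group and a methylsulfonyl group sit on C4 of `CS(=O)(=O)[C:4](C)=[CH2:8]`. The whole step is drawn as `C[C:6](C)=[N+:1]=[N-:3].CS(=O)(=O)[C:4](C)=[CH2:8]>>CS(=O)(=O)[C@:4]1(C)[C:6](C)(C)[N:1]=[N:3][CH2:8]1`. As drawn, from left to right, this step is a 1,3-dipolar cycloaddition of a diazo compound to an alkene.

What is each molecule? The diazo compound is a chain of three atoms, C6, N1 and N3, joined by two double bonds. C6 carries its two methyl groups and no hydrogen, N1 carries the formal positive charge, and N3 carries the formal negative charge and no substituent. The alkene has its double bond between C4 and C8. C4 is bonded directly to the sulfur of the methylsulfonyl group, and that sulfur holds two oxygens and a methyl group of its own. C8 is a methylene end with two hydrogens.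

Which bonds change? Two new bonds form. C6-C4 joins the carbon with two methyl groups to the carbon with the sulfur, and N3-C8 joins the end nitrogen to the methylene end. C6-N1 drops to a single bond, and C4-C8 drops to a single bond. N1-N3 is drawn double on both sides of the arrow.

What is new in the product? It holds a ring of five atoms, closed by the two new bonds, and it carries no formal charges. C4 now bears four single bonds, to its methyl group, the sulfur, C6 and C8, and it is drawn as a stereocentre. C8 now bears N3 in place of its double bond.

Gas phase, electronic energies, barriers from the complex of the two partners; the geometries come from B3LYP-D3(BJ)/def2-SVP. The two molecules first bind to a complex that lies 12.4 kcal/mol below them at B3LYP-D3(BJ)/def2-SVP; from the separated molecules the saddle point stands at 0.8 kcal/mol: the barriers here count from the complex, where the climb starts. The depth of the complex is no sharp number here: in a double-zeta basis close partners borrow each other's basis functions, and that lowers both the complex and the transition state by a few kcal/mol against the separated molecules.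

This step's barrier is 13.2 kcal/mol at B3LYP-D3(BJ)/def2-SVP and 14.6 kcal/mol at B3LYP-D3(BJ)/def2-TZVP: it moves by +1.4 kcal/mol. Eight of ten of the 674 steps of its class computed alike show a move between +0.4 kcal/mol and +1.7 kcal/mol, with a median of +1.0 kcal/mol: this step lies inside that span. For a next step of this class computed alike: add the class's median to the barrier at B3LYP-D3(BJ)/def2-SVP and allow for 0.7 kcal/mol: in eight of ten or more of these steps the sum lay that near the barrier at B3LYP-D3(BJ)/def2-TZVP. On this step itself 13.2 kcal/mol with the median added gives 14.2 kcal/mol, 0.4 kcal/mol from the 14.6 kcal/mol at B3LYP-D3(BJ)/def2-TZVP: within that allowance; with nothing added the two barriers lie 1.4 kcal/mol apart; this step is one of the 674 steps counted.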